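`[cH:5]1c(NC(=O)N)cc[c:10]([OH:9])[c:2]1-[c:8]1[c:1](c(cc([cH:6]1)[C@@H](CC(O)=O)C(=O)O)-c1[nH]c2ccc(/C(N)=N\[H])cc2n1)[OH:4]`

How high is the barrier to turning about C2-C8?

Take the drawing first, and read it before any figure appears. `[cH:5]1c(NC(=O)N)cc[c:10]([OH:9])[c:2]1-[c:8]1[c:1](c(cc([cH:6]1)[C@@H](CC(O)=O)C(=O)O)-c1[nH]c2ccc(/C(N)=N\[H])cc2n1)[OH:4]` The bond to watch is C2-C8, which joins the benzene ring holding C1 and C6 to the benzene ring holding C5 and C10. What happens here is a turn about the bond between two aromatic rings, by way of the flat form. Of the four atoms beside the axis, C1 bears a hydroxy group, C6 bears a hydrogen, C10 bears a hydroxy group and C5 bears a hydrogen. At the top of the barrier C10 faces C6 and C5 faces C1. A second flat form, C10 beside C1, was left out. Further out, the ring holding C1 carries a benzimidazole with an amidine group on the carbon beside C1 and a diacid side chain on the carbon beside C6, while the ring holding C10 carries a urea group on the carbon beside C5. The source of both energies and geometries is a neural network potential named OrbMol v2.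

A forecaster worked from the drawing alone. The forecaster began with the contacts: the named form set O9 against H6 and H5 against O4, with no meeting of oxygen and oxygen, yet each contact sat in a crowded bay that had to splay open while the central bond stretched. The hydroxy group on C1 was taken to aim its hydrogen at the neighbouring benzimidazole nitrogen and to hold that bond throughout, which left O4 with lone pairs facing the other ring. In the gas phase, the forecaster reasoned, the free hydroxy group at O9 should donate to O4, which put both oxygens on the same side in a syn-twisted start, a little wider than plain biphenyl. Reaching the named form then meant breaking that hydrogen bond, passing the perpendicular geometry and paying for the bay strain. Conjugation was expected to win some energy back, and the weak contacts, along with a swing of the O9 hydroxy group away from H6, were thought to soften the strain. The estimate came from adding the price of the lost hydrogen bond to that of a bare mixed-ortho passage.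

Now for the result. Barriers count from the starting minimum, in gas-phase electronic energy. The calculation lands on a 7.2 kcal/mol barrier. The barrier belongs to a single initial conformer. On the barrier the forecaster named 8.0 kcal/mol, which is 0.8 kcal/mol too high. The end minus the start comes to 0.2 kcal/mol, and the two count as level. The forecaster's picture began from a chosen shape for the start, and the labels let you test that next. The twist about C2-C8 runs from about 50° through 1° at the top of the barrier to about 55°. On the twist at the start the forecaster gave 55°, which is about 5° too wide. At the top of the barrier the dihedral angle C10-C2-C8-C1 comes to 179°. The forecast also told the bays to splay open and the central bond to stretch, and the labels let you check both. C2-C8 is 1.49 Å in the starting form, 1.50 Å at the top of the barrier and 1.49 Å in the final form. At the top of the barrier the angle C2-C8-C1 comes to 124°; it is 121° in the starting form and 121° in the final form. Inside the bays, the forecast paired each hydrogen with an oxygen across the ring junction. On the edge where C10 faces C6, the closest contact at the top of the barrier is O9···H6 at 1.91 Å. On the edge where C5 faces C1, the closest contact at the top of the barrier is H5···O4 at 1.94 Å. Keep in mind what stands behind every figure above. The potential imitates ωB97M-V in def2-TZVPD.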